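`CC(C)(C)[C@:9](C1CC1)([C:5](=[O:2])[O-:1])[N+:8](=[O:3])[O-:6]`

Let me read the reactant as drawn. C9 carries four groups: a tert-butyl group, a cyclopropyl ring, the carboxylate carbon C5 and the nitro nitrogen N8. The ring has three carbons. C5 holds O2 by a double bond and O1 by a single bond, and O1 carries a negative charge. N8 carries a positive charge. It holds O3 by a double bond and O6 by a single bond, and O6 carries a negative charge.

I write the step down: `CC(C)(C)[C@:9](C1CC1)([C:5](=[O:2])[O-:1])[N+:8](=[O:3])[O-:6]>>CC(C)(C)/[C:9](C1CC1)=[N+:8](\[O-:3])[O-:6].[C:5](=[O:2])=[O:1]`.

The step drawn here, read from left to right, is a loss of carbon dioxide from a nitroacetate anion.

Now the right side. C9 and N8 are joined by a double bond. O3 and O6 each sit on N8 by a single bond, and each carries a negative charge. C5 stands apart, double-bonded to both O1 and O2. C9 has four neighbours on the left and three on the right.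

So I can list the drawn changes. C5-C9 breaks. That is the one bond drawn as breaking, and no bond is drawn as forming. C9-N8 rises to a double bond. N8-O3 drops to a single bond. O1-C5 rises to a double bond. The net formal charge is the same on both sides of the arrow.

That is what the drawing gives me. For the path I need the calculation, and I fix its terms now. What follows is electronic energy at B3LYP-D3(BJ)/ma-def2-SVP (with p functions on hydrogen) in a conductor-like polarizable continuum model of water, with each barrier counted from the minimum at the reactant end of the path, wherever nothing else is named; the geometries were optimised in that medium too. Charges are IAO charges and bond orders are Wiberg bond orders in the IAO basis. Along the path the bonds change in one stage.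

I watch C5-C9 along the way, starting near the reactant end. Once 5% of the stretch of the path in which the bonds change lies behind, the electronic energy at B3LYP-D3(BJ)/ma-def2-SVP (with p functions on hydrogen) in a conductor-like polarizable continuum model of water has come to 2.4 kcal/mol above the minimum at the reactant end of the path; C5-C9 measures 1.67 Å (bond order 0.80).

Where does the transition state lie? The transition state comes at 69% of the stretch of the path in which the bonds change.

How high is the barrier? The calculation finds a 14.1 kcal/mol barrier at B3LYP-D3(BJ)/ma-def2-SVP (with p functions on hydrogen) in a conductor-like polarizable continuum model of water, in electronic energy, above the minimum at the reactant end of the path. Beside it stands an 18.9 kcal/mol barrier at ωB97M-V/def2-TZVP//B3LYP-D3(BJ)/ma-def2-SVP (with p functions on hydrogen) in a conductor-like polarizable continuum model of water, in electronic energy, above the minimum at the reactant end of the path.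

How far has the bond change come at the transition state? Judged by how far the bond change has come at the transition state, 74% (under 40% early, over 60% late), the transition state is late; the per cent of the stretch says where it lies on the way, which is another measure.

I return to C5-C9 for one more look. Once 74% of the stretch of the path in which the bonds change lies behind, the electronic energy at B3LYP-D3(BJ)/ma-def2-SVP (with p functions on hydrogen) in a conductor-like polarizable continuum model of water has come to 13.9 kcal/mol above the minimum at the reactant end of the path; C5-C9 measures 2.36 Å (bond order 0.18).

The path goes on beyond the point at 74% of that stretch: the energy there is still 6.2 kcal/mol above the minimum at the product end of the path. The two ends differ by a reaction energy of 7.7 kcal/mol at B3LYP-D3(BJ)/ma-def2-SVP (with p functions on hydrogen) in a conductor-like polarizable continuum model of water, in electronic energy, between the minima at the two ends of the path.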